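Look at the groups on and next to the reacting atoms in this drawing: `Cl[C:7]#[N+:8][O-:4].C=CC(=O)[CH:1]=[CH2:6]>>C=CC(=O)[C@H:1]1[O:4][N:8]=[C:7](Cl)[CH2:6]1`. The step drawn here, read from left to right, is a 1,3-dipolar cycloaddition of a nitrile oxide to an alkene.

What do you find in `[O-:4][N+:8]#[C:7]Cl`? You find a chain of three atoms. C7 carries the chlorine and is triply bonded to N8, and N8 is bonded to O4. The formal charges are plus on N8 and minus on O4, and chlorine is the one substituent on this chain.

And in `C=CC(=O)[CH:1]=[CH2:6]`? Here you have a ketone with a vinyl group on each side of its carbonyl carbon. One of these vinyl groups reacts. Its inner carbon, C1, carries one hydrogen and is bonded directly to the carbonyl carbon, while its outer carbon, C6, is a methylene end. The carbonyl group and the second vinyl group appear unchanged on the right of the arrow.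

Which bonds change? C7-C6 forms, joining the chlorine-bearing carbon to the methylene end. O4-C1 forms, joining the oxygen to the carbon next to the carbonyl group. C7-N8 drops to a double bond, and C6-C1 drops to a single bond. At the saddle point, the reacting atoms form a ring of five atoms.

What is new in `C=CC(=O)[C@@H:1]1[CH2:6][C:7](Cl)=[N:8][O:4]1`? It has a five-membered ring closed by the two new bonds, with chlorine on C7. C1 now bears O4, its hydrogen and the carbonyl group.

On geometries from B3LYP-D3(BJ)/def2-SVP throughout: electronic energies in the gas phase, with barriers from the complex of the two partners. The two molecules first bind to a complex that lies 6.5 kcal/mol below them at B3LYP-D3(BJ)/def2-SVP; from the separated molecules the saddle point stands at 0.4 kcal/mol: the barriers here count from the complex, where the climb starts. Keep basis-set superposition in mind: with a double-zeta basis, partners that sit close use each other's basis functions, so the complex and the saddle point both come out a few kcal/mol too low relative to the separated molecules. +0.6 kcal/mol: by so much this step's barrier moves from B3LYP-D3(BJ)/def2-SVP, 6.9 kcal/mol, to B3LYP-D3(BJ)/def2-TZVP, 7.5 kcal/mol. In its class, 1,474 steps computed alike, the same change comes to +0.7 kcal/mol in the median and to between +0.1 kcal/mol and +1.2 kcal/mol in eight of ten: this step lies inside that span. What to allow for on a next step of this class computed alike: 0.6 kcal/mol around the barrier at B3LYP-D3(BJ)/def2-SVP with the class's median added, as in eight of ten or more of these steps. This step's own sum, 7.6 kcal/mol, misses its barrier at B3LYP-D3(BJ)/def2-TZVP by 0.1 kcal/mol: within the allowance; taken as it is, the barrier at B3LYP-D3(BJ)/def2-SVP misses that at B3LYP-D3(BJ)/def2-TZVP by 0.6 kcal/mol; this step is one of the 1,474 steps counted.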